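Look at what is drawn before you think about any energy. The two ketenes are `CO[C:1](C)=[C:8]=O` and `C[C:1](=[C:8]=O)C(C)C`, and each meets the same aldehyde, `[O:7]=[CH:3]CC(F)F`. In both ketenes, C1 carries a methyl group and is double-bonded to C8, which is in turn double-bonded to its oxygen. What differs? Only the second group on C1: methoxy in one member, isopropyl in the other. The aldehyde carbon C3 bears a difluoroethyl chain, and O7 is its carbonyl oxygen. Which bonds must change? C1-C3 forms and C8-O7 forms, while C1-C8 and C3-O7 each drop to a single bond. The products, `CO[C@@]1(C)C(=O)O[C@H]1CC(F)F` and `CC(C)[C@@]1(C)C(=O)O[C@H]1CC(F)F`, each hold a four-membered ring. The varied group therefore sits directly on an atom that gains a bond.

What would you expect from these structures? One would expect the methoxy oxygen to feed a lone pair into the ketene double bond. The forecaster reasoned that C1 would then reach for C3 more readily, but this mistakes the effect of such donation, which enriches the far carbon, C8, rather than C1. The forecaster thought an isopropyl group could offer only weak inductive donation. The branched group would also demand extra room as the partners approached. Methoxy should lower the electrophilicity of C8 somewhat, but the forecaster judged the oxygen attack to be the less demanding part. The forecaster concluded that the methoxy member would have the lower barrier, and it guessed a moderate gap.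

What follows is electronic energy at ωB97M-V/def2-TZVP on geometries from B3LYP-D3(BJ)/def2-SVP in the gas phase wherever nothing else is named, with each barrier counted from the separated molecules. The blind forecast that the methoxy member would have the lower barrier holds: the barrier in electronic energy above the separated molecules at ωB97M-V/def2-TZVP//B3LYP-D3(BJ)/def2-SVP in the gas phase for the methoxy member, 19.6 kcal/mol, is lower than that for the isopropyl member, 26.3 kcal/mol. As for the margin, the blind forecast of 2.5 kcal/mol for the gap by which the methoxy member would lie below the other, both barriers taken in electronic energy above the separated molecules at ωB97M-V/def2-TZVP//B3LYP-D3(BJ)/def2-SVP in the gas phase, came out 4.2 kcal/mol too small. In the calculation, the barrier in electronic energy above the separated molecules at ωB97M-V/def2-TZVP//B3LYP-D3(BJ)/def2-SVP in the gas phase of the isopropyl member lies 6.7 kcal/mol above that of the methoxy member.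

What do the two transition states look like? Bond orders are Wiberg bond orders in the IAO basis, at B3LYP-D3(BJ)/def2-SVP. The varied group sits on C1. The next bond to ask about is C1-C3. How far has it come? The share of its change in bond order that C1-C3 has made at the transition state of the methoxy member, 27%, is smaller than that at the transition state of the isopropyl member, 36%. And C8-O7, which starts at the atom next to C1? The share of its change in bond order that C8-O7 has made at the transition state of the isopropyl member, 32%, is smaller than that at the transition state of the methoxy member, 57%. Now compare the two bonds within each member: at the transition state of the methoxy member, C1-C3 is less advanced than C8-O7, and at the transition state of the isopropyl member, C1-C3 and C8-O7 are about equally far along. How evenly do they change? The synchronicity at the transition state of the isopropyl member, 0.93, is larger than that at the transition state of the methoxy member, 0.64. Take the two forming bonds as a pair: the mean share of their change in bond order that the two forming bonds have made at the transition state of the methoxy member, 42%, is larger than that at the transition state of the isopropyl member, 34%. Where on the path does each saddle point stand? The transition state of the methoxy member is central, and the transition state of the isopropyl member is early.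

Where does the step end? The reaction energy in electronic energy between the separate, relaxed molecules of the two sides at ωB97M-V/def2-TZVP//B3LYP-D3(BJ)/def2-SVP in the gas phase for the isopropyl member, -36.6 kcal/mol, is higher than that for the methoxy member, -45.5 kcal/mol. Now look at the barriers on the geometry's own footing: the barrier in electronic energy above the separated molecules at B3LYP-D3(BJ)/def2-SVP in the gas phase for the methoxy member, 12.9 kcal/mol, is lower than that for the isopropyl member, 21.8 kcal/mol.

Does the progress of C8-O7 go along with the barrier in this pair?

In this pair the lower barrier in electronic energy above the separated molecules at ωB97M-V/def2-TZVP//B3LYP-D3(BJ)/def2-SVP in the gas phase goes with the larger share of its change in bond order that C8-O7 has made at the transition state.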